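Start with the groups you can read straight off the drawing, on and next to the reacting atoms: `O=[C:6]1[CH2:2]/[C:5](=C/Cc2ccccc2)[O:7]1>>O=[C:6]=[O:7].C(Cc1ccccc1)=[C:5]=[CH2:2]`. As drawn, from left to right, this step is a loss of carbon dioxide from a 4-alkylidene beta-lactone to an allene.

What does the reactant hold? You have a four-membered ring made of C6, C2, C5 and O7. C6 is the carbonyl carbon of the ring's ester group: it carries the carbonyl oxygen outside the ring and is bonded to the ring oxygen O7. C2 is a ring methylene with two hydrogens, bonded to C6 on one side and to C5 on the other. C5 bears O7 and C2 in the ring, and outside the ring it has a double bond to an alkene carbon. That alkene carbon carries one hydrogen and a benzyl group, a methylene with a phenyl ring on it.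

Which bonds change? Two ring bonds break, and they are opposite edges of the ring: C2-C6 breaks and O7-C5 breaks. The ring opens into two molecules, one holding C6 and O7, the other holding C2 and C5. C6-O7 rises to a double bond, and C6 now bears two doubly bonded oxygens: that is carbon dioxide. C2-C5 rises to a double bond, and C5 now stands between two double bonds, with C2 as a terminal methylene at one end and the alkene carbon, with its hydrogen and benzyl group, at the other.

On geometries from B3LYP-D3(BJ)/def2-SVP throughout: electronic energies in the gas phase, with barriers from the reactant at its lowest located minimum. 44.3 kcal/mol at B3LYP-D3(BJ)/def2-SVP, 48.7 kcal/mol at ωB97M-V/def2-TZVP: this step's barrier moves by +4.4 kcal/mol between the two. Of its class 39 steps are computed alike: for them that move has a median of +3.8 kcal/mol, and eight of ten lie between +3.2 kcal/mol and +4.4 kcal/mol: this step lies at the upper edge of that span. The barrier at B3LYP-D3(BJ)/def2-SVP with the class's median added came within 0.6 kcal/mol of the barrier at ωB97M-V/def2-TZVP in eight of ten or more of these steps: allow for as much on a next step of the class. On this step itself 44.3 kcal/mol with the median added gives 48.1 kcal/mol, 0.6 kcal/mol from the 48.7 kcal/mol at ωB97M-V/def2-TZVP: within that allowance; with nothing added the two barriers lie 4.4 kcal/mol apart; this step is one of the 39 steps counted.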